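`[CH:1]#[N+:7][O-:4].CCS(=O)(=O)[C:6]#[N:3]`

Here is the single change: the hydrogen on C1 gives way to a vinyl group. You have the hydrogen member as `[CH:1]#[N+:7][O-:4].CCS(=O)(=O)[C:6]#[N:3]>>CCS(=O)(=O)[c:6]1[o:4][n:7][cH:1][n:3]1` and the vinyl member as `C=C[C:1]#[N+:7][O-:4].CCS(=O)(=O)[C:6]#[N:3]>>C=C[c:1]1[n:7][o:4][c:6](S(=O)(=O)CC)[n:3]1`. The partner, `CCS(=O)(=O)[C:6]#[N:3]`, is the same in both, with its ethylsulfonyl group on C6.

Where does the new group sit? Directly on C1, an atom that gains a bond. Read the labels and you see two bonds form, C1-N3 and O4-C6, and the atoms C1, N7, O4, C6 and N3 close a ring of five. C1-N7 and N3-C6, both triple as drawn, end up inside that ring.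

So what do you want to ask? How high is the barrier with each group on C1? Does the swap show up at C1-N3, at the atom that carries it, or also at O4-C6, across the ring?

Take the energy question now. Barriers are counted from the separated molecules; unless something else is named they are given in electronic energy, in the gas phase, at ωB97M-V/def2-TZVP//B3LYP-D3(BJ)/def2-SVP. In the calculation, from the hydrogen member to the vinyl member the barrier in electronic energy above the separated molecules at ωB97M-V/def2-TZVP//B3LYP-D3(BJ)/def2-SVP in the gas phase goes down by 3.9 kcal/mol, from 12.1 kcal/mol to 8.2 kcal/mol. For comparison, the barrier in electronic energy above the separated molecules at B3LYP-D3(BJ)/def2-SVP in the gas phase for the vinyl member, 3.6 kcal/mol, is lower than that for the hydrogen member, 7.5 kcal/mol.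

Now open up each transition state and take the bonds one at a time. Begin at the atom that carries the change. How long is C1-N3 in each member? The hydrogen member has C1-N3 measuring 2.04 Å at the transition state of the hydrogen member, and the vinyl member has C1-N3 measuring 2.07 Å at the transition state of the vinyl member.

Then the other new bond, the one that joins O4 to C6. What do you find there? In the optimised structures, O4-C6 at the transition state of the hydrogen member, 2.26 Å, is longer than that bond at the transition state of the vinyl member, 2.19 Å.

How far has each bond come? By bond order is meant the Wiberg bond order in the IAO basis, at B3LYP-D3(BJ)/def2-SVP. With that in hand, the two members are about the same in the share of its change in bond order that C1-N3 has made and the share of its change in bond order that O4-C6 has made, all at the transition state. And where on the path do these saddle points stand? Computed for the pair, the transition state is early in both members.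

Now look at where the step ends: in the ring of `CCS(=O)(=O)c1ncno1` for the hydrogen member and of `C=Cc1noc(S(=O)(=O)CC)n1` for the vinyl member. As for the whole step, the reaction energy in electronic energy between the separate, relaxed molecules of the two sides at ωB97M-V/def2-TZVP//B3LYP-D3(BJ)/def2-SVP in the gas phase for the vinyl member, -62.7 kcal/mol, is lower than that for the hydrogen member, -61.2 kcal/mol.

Does the barrier go along with a bond length at the transition state in this pair?

In this pair the lower barrier in electronic energy above the separated molecules at ωB97M-V/def2-TZVP//B3LYP-D3(BJ)/def2-SVP in the gas phase goes with the shorter O4-C6 distance at the transition state.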